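The bonds to be made and broken carry their atom labels in the reaction as drawn: `C[C:9](=[O:1])[O:4][C@@H:8](c1cccc(C#N)c1)[CH3:7]>>C[C:9]([OH:1])=[O:4].N#Cc1cccc([CH:8]=[CH2:7])c1`. The step drawn here, read from left to right, is an ester pyrolysis (syn elimination of an acid from a carboxylic or carbonic ester). On the left stands one molecule, `C[C:9](=[O:1])[O:4][C@H:8]([CH3:7])c1cccc(C#N)c1`, the acetate ester of a secondary benzylic alcohol. On the right stand two molecules: acetic acid, `C[C:9](=[O:4])[OH:1]`, and `[CH2:7]=[CH:8]c1cccc(C#N)c1`, a styrene with a cyano group meta to its vinyl group. One new bond appears on the product side: H7-O1, the hydroxyl bond of acetic acid. Two bonds are gone: H7-C7, which held H7 on the methyl carbon C7, and C8-O4, which joined the benzylic carbon to the ester oxygen. C7-C8 rises to a double bond, the vinyl group of the styrene. In the acetate part, C9-O1 drops to a single bond and O4-C9 rises to a double bond, so the carbonyl oxygen of the ester, O1, is the hydroxyl oxygen of the acid, and the ester oxygen, O4, is its carbonyl oxygen. At the transition state the reacting atoms form a ring of six atoms: H7, O1, C9, O4, C8 and C7. C8 is the stereocentre of the ester and bears the aryl ring; in the styrene it is a vinyl carbon and no stereocentre. A methyl group stands on C9. A single level serves throughout, B3LYP-D3(BJ)/def2-SVP in the gas phase, for geometries and harmonic frequencies too; each reaction energy is the difference between the separate, relaxed molecules of the two sides: what the product side has, less what the reactant side has; the class is one in which one molecule becomes two. This step's reaction energy is 19.5 kcal/mol in electronic energy and 17.2 kcal/mol with zero-point energy: a correction of -2.3 kcal/mol. Every vibration keeps some energy even at absolute zero, its zero-point energy; two molecules made from one have fewer vibrations together than the one had. For the 8,144 computed steps of whatever class in which one molecule becomes two, the largest with 24 non-hydrogen atoms, -3.8 kcal/mol is the median correction, and from -5.0 kcal/mol to -2.4 kcal/mol lie four in five; so a step of no known class is estimated by its electronic reaction energy less 3.8 kcal/mol, with 1.4 kcal/mol as the margin. Counting this class alone, 226 steps give a median correction of -3.0 kcal/mol, four in five between -3.5 kcal/mol and -2.4 kcal/mol; this step's own correction lies over that range. The finer rule puts the reaction energy with zero-point energy of a further step of the class at its electronic reaction energy less 3.0 kcal/mol, margin 0.6 kcal/mol (how far that range reaches from its median); the two margins come from how far the corrections scatter; the error of the level itself is in neither. This step by the coarser rule: 15.7 kcal/mol, against 17.2 kcal/mol from the calculation, a gap of 1.5 kcal/mol, outside that rule's margin of 1.4 kcal/mol. The class's rule, worked likewise: 19.5 kcal/mol less 3.0 kcal/mol gives 16.5 kcal/mol, 0.7 kcal/mol from the computed 17.2 kcal/mol, outside the class's margin of 0.6 kcal/mol; here the class's rule comes nearer.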